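`[H]/N=C\[C:8](=O)[CH2:2][C:1](=O)[CH2:7]C`

Four atoms, C1, C2, C7 and C8, make up the ring in which the bonds change at the saddle point of this step: `[H]/N=C\[C:8](=O)[CH2:2][C:1](=O)[CH2:7]C>>O=[C:1]=[CH2:2].[H]/N=C\[C:8](=O)[CH2:7]C`. The steps classed with this one are steps that start from one molecule, taken from two public data sets and computed anew; they share one pattern of bonds with it: a carbon-carbon bond forms, two carbon-carbon bonds break and a carbon-carbon single bond becomes a double bond. For the class it counts which bonds change and which of them share an atom, nothing else in the molecule; no member has more than 10 non-hydrogen atoms.

The starting molecule is an open chain with two ketone groups, whose carbonyl carbons C8 and C1 are joined through the methylene C2. C8 bears its oxygen, C2 and the carbon of an imine group, whose nitrogen carries one hydrogen. C1 bears its oxygen, C2 and C7. C7 is a methylene with a methyl group on it, and with that methyl it forms an ethyl group on C1. C2 bears two hydrogens besides its two carbonyl neighbours. Two carbon-carbon bonds break: C2-C8 and C7-C1. One carbon-carbon bond forms, C7-C8, and C2-C1 rises to a double bond. The one molecule gives two. One is ketene, where C1 now bears a double bond to C2 beside the one to its oxygen, and C2 bears its two hydrogens. The other is a ketone in which C8 now bears the ethyl group through C7, next to the imine carbon and its oxygen.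

One level throughout, B3LYP-D3(BJ)/def2-SVP, gas phase, geometries and harmonic frequencies included; in this class one molecule passes through the saddle point; each barrier is taken from the minimum at the reactant end of the path. The energy that vibrations keep at absolute zero, the zero-point energy, differs between starting point and saddle point: that difference is added to the electronic barrier. A correction of -3.9 kcal/mol leads from this step's barrier of 86.3 kcal/mol in electronic energy to 82.4 kcal/mol with zero-point energy. Among 406 steps of this class the correction runs from -3.8 kcal/mol to -2.0 kcal/mol in four cases of five, with -2.8 kcal/mol as its median; the step told here lies under that range. Taking 2.8 kcal/mol off the electronic barrier of each of these steps gave the one with zero-point energy to within 1.0 kcal/mol in at least four cases in five: the margin to keep. 86.3 kcal/mol less 2.8 kcal/mol leaves 83.5 kcal/mol; computed: 82.4 kcal/mol; the gap, 1.1 kcal/mol, lies outside the margin.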